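Reading `[H]/N=C(\N)[N:2](C)[CH2:1][CH2:7]C>>[H]/N=C(N)/[N+:2](C)=[C-:1]/[H].C[CH3:7]` from the reacting end of the molecule: N2 carries a methyl group and the central carbon of a guanidine unit, C1 is the methylene carbon on N2, and C7, the next methylene along the propyl chain, carries a methyl group. A carbon-hydrogen bond forms, a carbon-carbon bond breaks, a carbon-hydrogen bond breaks and a carbon-nitrogen single bond becomes a double bond: this pattern the step shares with the other members of its class, steps that start from one molecule, all from two public data sets, all recomputed alike. The class takes in which changing bonds share an atom and leaves out all else in a structure; in size the members go up to 10 non-hydrogen atoms. The guanidine carbon in the reactant has three nitrogens on it: an imine nitrogen bearing a hydrogen, an amino group, and N2, which bears no hydrogen. C1 carries two hydrogens as drawn, H1 and one other, and C7 carries two as well. H1 leaves C1 and ends up on C7: C7-H1 is the new bond, while C1-H1 and C1-C7 break at the one carbon, C1. At the saddle point C1, C7 and H1 form a three-membered ring, and N2 lies outside it. One molecule gives two here. One of them is ethane, `C[CH3:7]`, where C7 now bears three hydrogens. The other is `[H]/[C-:1]=[N+:2](C)/C(N)=N/[H]`: C1-N2 rises to a double bond, C1 has a single hydrogen and a formal negative charge, and N2 has a formal positive charge. Gas phase, electronic energies, barriers from the minimum at the reactant end of the path; the geometries come from B3LYP-D3(BJ)/def2-SVP. From B3LYP-D3(BJ)/def2-SVP to ωB97M-V/def2-TZVP this step's barrier goes from 73.8 kcal/mol to 79.5 kcal/mol: by +5.7 kcal/mol. In its class, 94 steps computed alike, the same change comes to +5.3 kcal/mol in the median and to between +0.8 kcal/mol and +9.3 kcal/mol in eight of ten: this step lies inside that span. What carries over to a next step computed alike is the barrier at B3LYP-D3(BJ)/def2-SVP plus the class's median, with an allowance of 4.5 kcal/mol, as an estimate of the barrier at ωB97M-V/def2-TZVP: of the steps counted, eight of ten or more bear that out. Taken as it is, this step's barrier at B3LYP-D3(BJ)/def2-SVP misses the one at ωB97M-V/def2-TZVP by 5.7 kcal/mol; adding the median gives 79.1 kcal/mol and leaves 0.4 kcal/mol: within the allowance. This step is one of the 94 steps counted.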